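`C[C@H:3]([C@H]1CO1)[OH:5]`

Let us begin with what is drawn. C3 carries a methyl group, the hydrogen H3, the hydroxyl oxygen O5 with its hydrogen H5, and a three-membered ring. That ring is the oxiran-2-yl group in `C[C@@H:3]([OH:5])[C@H]1CO1` and the aziridin-2-yl group in `C[C@@H:3]([OH:5])[C@H]1CN1`. In both molecules H3 and H5 leave as a hydrogen molecule: H3-H5 forms, C3-H3 breaks, O5-H5 breaks, and C3-O5 rises to a double bond. The group that varies stands directly on C3, a reacting atom. The atom that differs, oxygen or nitrogen, is bonded to the ring carbon attached to C3.

What would we look for from the structures alone? H5 should leave O5 as something proton-like, and H3 should leave C3 as something hydride-like. The forecaster reasoned that C3 would become electron-poor as C3-H3 stretches. It argued that a group pushing density toward C3 should ease that stage. The forecaster reasoned that the more electronegative ring oxygen would pull density away from C3. The ring nitrogen, with its more available lone pair, was thought to be the better donor. One would then expect the aziridin-2-yl member to have the lower barrier. The forecaster expected the hydroxyl group to bind the ring nitrogen better in the reactant. It judged that this would cancel part of the electronic gain.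

Unless something else is named, an energy here is an electronic energy at ωB97M-V/def2-TZVP on geometries from B3LYP-D3(BJ)/def2-SVP in the gas phase, and a barrier is counted from the minimum at the reactant end of the path. The blind forecast that the aziridin-2-yl member would have the lower barrier holds: the barrier in electronic energy above the minimum at the reactant end of the path at ωB97M-V/def2-TZVP//B3LYP-D3(BJ)/def2-SVP in the gas phase for the oxiran-2-yl member, 92.3 kcal/mol, is higher than that for the aziridin-2-yl member, 87.1 kcal/mol. On the size of the gap, the blind forecast of 2.0 kcal/mol for the gap by which the aziridin-2-yl member would lie below the other, both barriers taken in electronic energy above the minimum at the reactant end of the path at ωB97M-V/def2-TZVP//B3LYP-D3(BJ)/def2-SVP in the gas phase, came out 3.2 kcal/mol too small. Setting the two members side by side once more, the barrier in electronic energy above the minimum at the reactant end of the path at ωB97M-V/def2-TZVP//B3LYP-D3(BJ)/def2-SVP in the gas phase of the oxiran-2-yl member lies 5.2 kcal/mol above that of the aziridin-2-yl member.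

Now we go to the transition state, where the reacting atoms C3, H3, H5 and O5 form a ring of four atoms in each member. By bond order is meant the Wiberg bond order in the IAO basis, at B3LYP-D3(BJ)/def2-SVP. The group stands on C3. The bond to ask about next is C3-H3, read against H3-H5: C3-H3 is further along than H3-H5 at the transition state of the oxiran-2-yl member, and at the transition state of the aziridin-2-yl member, H3-H5 is less advanced than C3-H3. We then turn to the hydroxyl side, where at the transition state of the oxiran-2-yl member, O5-H5 is further along than H3-H5, and at the transition state of the aziridin-2-yl member, O5-H5 is further along than H3-H5.

Next we put the two structures beside each other, and the two members are about the same in the H3-H5 distance, the C3-H3 distance, the O5-H5 distance, the mean share of their change in bond order that the three forming and breaking bonds have made and the synchronicity, all at the transition state. As for the place of the saddle point on the path, the transition state is central in both members.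

At the end of the step stand `CC(=O)[C@H]1CO1` and `CC(=O)[C@H]1CN1`, each with a hydrogen molecule. The reaction energy in electronic energy between the minima at the two ends of the path at ωB97M-V/def2-TZVP//B3LYP-D3(BJ)/def2-SVP in the gas phase for the aziridin-2-yl member, 19.4 kcal/mol, is lower than that for the oxiran-2-yl member, 23.3 kcal/mol.

Two further numbers go on the board, where the oxiran-2-yl member has a 90.3 kcal/mol barrier in electronic energy above the minimum at the reactant end of the path at B3LYP-D3(BJ)/def2-SVP in the gas phase for the oxiran-2-yl member, beside an 84.4 kcal/mol barrier in electronic energy above the minimum at the reactant end of the path at B3LYP-D3(BJ)/def2-SVP in the gas phase for the aziridin-2-yl member.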